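Across `CC(C)C[C:8]#[N+:5][N-:7][C:6](C)=[CH2:2]>>CC(C)C[C:8]1=[N:5][N:7]=[C:6](C)[CH2:2]1`, the one bond to be made is C8-C2, which joins the carbon bearing the branched alkyl chain to the methylene end of the vinyl group. No bond is broken. The bonds around the new one are drawn differently on the two sides: C8-N5 is triple on the left and double on the right, C6-C2 drops to a single bond, and N7-C6 rises to a double bond. On the left, N5 bears a formal positive charge and N7 a formal negative charge; the right side has no formal charges. The step drawn here, read from left to right, is a 1,5-electrocyclisation of an N-vinyl nitrile imine.

One saddle point separates these two structures, yet its height can be quoted as several numbers, all correct. From which minimum is the barrier counted? How far does the number move when other levels of theory are applied to the same structures? And what does a continuum medium do to it?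

Here the level is ωB97M-V/def2-TZVP//B3LYP-D3(BJ)/def2-SVP in the gas phase, energies are told in electronic energy and a barrier is measured from the reactant at its lowest located minimum, save where something else is named. On that convention, the step faces a 14.8 kcal/mol barrier in electronic energy above the reactant at its lowest located minimum at ωB97M-V/def2-TZVP//B3LYP-D3(BJ)/def2-SVP in the gas phase.

The starting point comes next. The path from the saddle point ends on a minimum of the reactant, and that minimum is a starting point of its own. Counted from there, the saddle point stands at a 14.8 kcal/mol barrier in electronic energy above the minimum at the reactant end of the path at ωB97M-V/def2-TZVP//B3LYP-D3(BJ)/def2-SVP in the gas phase.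

Then comes the level of theory, with the structures held fixed and only the energy evaluation exchanged. Keeping the structures of the saddle point and of the minima on both sides as B3LYP-D3(BJ)/def2-SVP gave them, the barrier in electronic energy above the reactant at its lowest located minimum in the gas phase is 17.8 kcal/mol at B3LYP-D3(BJ)/def2-SVP, 16.8 kcal/mol at B3LYP-D3(BJ)/def2-TZVP, 17.5 kcal/mol at PBE0-D3(BJ)/def2-SVP, 16.2 kcal/mol at ωB97X-D/6-311+G(d,p) and 14.8 kcal/mol at ωB97M-V/def2-TZVP. Two of these levels can be set directly against the one that supplied the geometries. Set against B3LYP-D3(BJ)/def2-SVP, PBE0-D3(BJ)/def2-SVP//B3LYP-D3(BJ)/def2-SVP moves the barrier, counted from the reactant at its lowest located minimum, by 0.3 kcal/mol: the two values count as about the same; both barriers are in electronic energy in the gas phase. For the second comparison, set against B3LYP-D3(BJ)/def2-SVP, ωB97X-D/6-311+G(d,p)//B3LYP-D3(BJ)/def2-SVP lowers the barrier, counted from the reactant at its lowest located minimum, by 1.6 kcal/mol; both barriers are in electronic energy in the gas phase.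

The medium is the final variation, with two solvents, each treated by two continuum models. At B3LYP-D3(BJ)/def2-SVP, in electronic energy, a conductor-like polarizable continuum model of acetonitrile in place of the gas phase lowers the barrier, counted from the reactant at its lowest located minimum, by 1.2 kcal/mol. With the other model of that solvent, at B3LYP-D3(BJ)/def2-SVP, in electronic energy, the SMD (solvation model based on density) continuum model of acetonitrile in place of the gas phase lowers the barrier, counted from the reactant at its lowest located minimum, by 1.1 kcal/mol. Turning to the second solvent, at B3LYP-D3(BJ)/def2-SVP, in electronic energy, a conductor-like polarizable continuum model of toluene in place of the gas phase moves the barrier, counted from the reactant at its lowest located minimum, by 0.6 kcal/mol: the two values count as about the same. With its other model, at B3LYP-D3(BJ)/def2-SVP, in electronic energy, the SMD (solvation model based on density) continuum model of toluene in place of the gas phase moves the barrier, counted from the reactant at its lowest located minimum, by 0.0 kcal/mol: the two values count as about the same.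

The step leads to a five-membered ring. The step has a reaction energy of -38.9 kcal/mol in electronic energy between the minima at the two ends of the path at B3LYP-D3(BJ)/def2-SVP in the gas phase. The path has a reaction energy of -49.8 kcal/mol in electronic energy between the minima at the two ends of the path at ωB97M-V/def2-TZVP//B3LYP-D3(BJ)/def2-SVP in the gas phase.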